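Question: how does the cyanate `COC(=O)c1ccc(/C=C/COC#N)cc1` pass into the isocyanate `C=C[C@@H](N=C=O)c1ccc(C(=O)OC)cc1`, where does the top of the path lie, and how high is it?

Read the structures as drawn. In the labelled reactant `COC(=O)c1ccc(/[CH:4]=[CH:5]/[CH2:7][O:6][C:9]#[N:2])cc1` the carbon C4 carries a benzene ring, and that ring bears a methyl ester group opposite to C4. C4 is doubly bonded to C5, C5 is joined to the methylene carbon C7, and C7 hangs on the oxygen O6. O6 is bonded to C9, and C9 is triply bonded to the nitrogen N2. In the product N2 sits on C4, and the oxygen is no longer attached to the carbon chain. One bond forms, N2-C4. One bond breaks, O6-C7. Around them C5-C4 drops to a single bond and C7-C5 rises to a double bond. On the other side N2-C9 drops to a double bond and C9-O6 rises to a double bond. The reacting atoms form a ring of six atoms at the transition state.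

What would one say from the structures alone? The forecaster reasoned that the shift is a pericyclic one through a single transition state, so that no intermediate should appear and the path should run in one stage. It reasoned that the isocyanate should be much more stable than the cyanate, and it therefore expected a transition state that comes early. The forecaster thought that the cyanate fragment leaves readily and that the aryl ring on C4 should support positive character over C4, C5 and C7, so the cleavage at oxygen was expected to run in front of the bond making at nitrogen. The forecaster judged such rearrangements to be intrinsically facile, and it expected the ester group to add something to the barrier.

Now follow the path. Two conventions are needed: unless something else is named, an energy here is an electronic energy at B3LYP-D3(BJ)/def2-SVP in the gas phase, and a barrier is counted from the minimum at the reactant end of the path, and by bond order is meant the Wiberg bond order in the IAO basis, by charge the IAO charge.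

Look at the two ends of the chain near the start, at the nitrogen above C4 and at the oxygen on C7: 3% into the stretch of the path in which the bonds change, the electronic energy at B3LYP-D3(BJ)/def2-SVP in the gas phase stands at 6.7 kcal/mol above the minimum at the reactant end of the path; N2-C4 is 2.76 Å long (bond order 0.02), O6-C7 is 1.58 Å long (0.75).

How many stages has the path from here? The blind forecast that the path would run in one stage holds: the path has a single stage.

The next thing to look for is the top. The calculation finds a barrier of 13.5 kcal/mol in electronic energy above the minimum at the reactant end of the path at B3LYP-D3(BJ)/def2-SVP in the gas phase, and single points on the same geometries give a barrier of 18.4 kcal/mol in electronic energy above the minimum at the reactant end of the path at ωB97M-V/def2-TZVP//B3LYP-D3(BJ)/def2-SVP in the gas phase. On the height, the blind forecast of 22.0 kcal/mol for the barrier in electronic energy above the minimum at the reactant end of the path at B3LYP-D3(BJ)/def2-SVP in the gas phase was 8.5 kcal/mol too high.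

Where does this top lie among the bond changes? The transition state comes at 32% of the stretch of the path in which the bonds change. The blind forecast that the transition state would be early does not hold: judged by how far the bond changes have come, the transition state is central.

Which of the two bonds moves when? O6-C7 is half changed at 23% of the stretch of the path in which the bonds change, and N2-C4 is half changed at 66% of that stretch. Now the sequence: the blind forecast that O6-C7 would change before N2-C4 along the path holds: along the path O6-C7 changes before N2-C4.

What remains is the product end, where the same two distances are read once again: 100% into the stretch of the path in which the bonds change, the electronic energy at B3LYP-D3(BJ)/def2-SVP in the gas phase stands at 12.6 kcal/mol below the minimum at the reactant end of the path; N2-C4 is 1.52 Å long (bond order 0.88), O6-C7 is 2.89 Å long (0.01).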